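Look at the reactant `C[C:8]1=[C:4](O)C[O:6][C:1]1=O` and see what sits where. It is a ring of five atoms. C1 carries the carbonyl oxygen and is joined to the ring oxygen O6. C8 bears a methyl group and is drawn with a double bond to C4. C4 carries a hydroxyl group and is joined to a methylene carbon, which leads back to O6. Now look at the product `C[C:8](=[C:1]=O)[C:4]1(O)C[O:6]1`. O6 is still attached to that methylene carbon, and it is now attached to C4 as well, so a ring of three atoms has closed. What has to happen for that? C4-O6 forms and C1-O6 breaks. C4-C8 drops to a single bond, and C1-C8 rises to a double bond, which stands next to the carbonyl double bond in the product. The four reacting atoms C1, C8, C4 and O6 make up the ring of the transition state.

What would you say from the drawings alone? A forecaster who saw nothing else reasoned as follows. The forecaster judged both new groups of the product to be costly, and it reasoned that the conjugation of the reactant would be given up. The product should therefore lie high in energy, and the transition state was expected to be late. The forecaster mistook the acyl-oxygen bond at C1 for the weakest of the ring bonds (the bond from O6 to the methylene carbon is weaker), so the acyl-oxygen cleavage was expected to come first. O6 would swing across to C4 only once it was largely free. The forecaster pictured a single transition state, but it expected a path in two distinguishable stages. For the barrier, the forecaster assumed the range of a unimolecular ring contraction that gives up conjugation and builds two costly groups.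

Now walk along the path with me. Two conventions are needed for that. On the energies: unless something else is named, an energy here is an electronic energy at B3LYP-D3(BJ)/def2-SVP in the gas phase, and a barrier is counted from the minimum at the reactant end of the path. On the bonds: bond orders are Wiberg bond orders in the IAO basis and charges are IAO charges.

Where do the two oxygen contacts stand in the middle of the path? Keep your eye on O6 between its two carbon partners: at 51% of the stretch of the path in which the bonds change the electronic energy at B3LYP-D3(BJ)/def2-SVP in the gas phase is 67.3 kcal/mol above the minimum at the reactant end of the path, with C4-O6 at 1.90 Å (bond order 0.37), C1-O6 at 2.00 Å (0.35). Where is the top? The transition state lies at 57% of the stretch of the path in which the bonds change. On its position, the blind forecast that the transition state would be late does not hold: judged by how far the bond changes have come, the transition state is central.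

How high is that top? The climb comes out as a 67.8 kcal/mol barrier in electronic energy above the minimum at the reactant end of the path at B3LYP-D3(BJ)/def2-SVP in the gas phase. With the second functional on the same geometry you get a 69.1 kcal/mol barrier in electronic energy above the minimum at the reactant end of the path at ωB97M-V/def2-TZVP//B3LYP-D3(BJ)/def2-SVP in the gas phase. The blind forecast of 52.0 kcal/mol for the barrier in electronic energy above the minimum at the reactant end of the path at B3LYP-D3(BJ)/def2-SVP in the gas phase was 15.8 kcal/mol too low.

Next, look beyond the top, again at O6 and its two carbon partners: at 74% of the stretch of the path in which the bonds change the electronic energy at B3LYP-D3(BJ)/def2-SVP in the gas phase is 64.0 kcal/mol above the minimum at the reactant end of the path, with C4-O6 at 1.67 Å (bond order 0.66), C1-O6 at 2.17 Å (0.16).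

Which of the two bonds moves first? Now the sequence: the blind forecast that C1-O6 would change before C4-O6 along the path holds: along the path C1-O6 changes before C4-O6. And how many stages does the path show? The forecast that the path would run in two stages does not hold: along the path the bonds change in one stage.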